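`O=[c:4]1[o:6][c:7](-c2ccc(-c3cc(F)cc(F)c3)o2)[n:8][s:2]1`

Both structures carry the same ring of S2, C4, O6, C7 and N8, with a carbonyl oxygen on C4 and a furan on C7. The 3,5-difluorophenyl member is drawn as `O=[c:4]1[o:6][c:7](-c2ccc(-c3cc(F)cc(F)c3)o2)[n:8][s:2]1`, and the methoxy member as `COc1ccc(-[c:7]2[n:8][s:2][c:4](=O)[o:6]2)o1`. Neither S2, C4, O6 nor N8 bears anything that differs between them. The two members differ in one group, and that group stands on the furan carbon remote from C7, attached to no atom that gains or loses a bond. The reaction as drawn for the 3,5-difluorophenyl member is `O=[c:4]1[o:6][c:7](-c2ccc(-c3cc(F)cc(F)c3)o2)[n:8][s:2]1>>O=[C:4]=[O:6].Fc1cc(F)cc(-c2ccc([C:7]#[N+:8][S-:2])o2)c1`. C7-O6 breaks and S2-C4 breaks, carbon dioxide leaves with C4 and O6, and the chain of C7, N8 and S2 stays on the furan.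

The forecaster pictured nitrilium character developing on C7 and N8 as the ring opened. It reasoned that any group pushing density into C7 through conjugation should stabilize this character and lower the barrier. The methoxy group was expected to feed density through the furan to C7. The forecaster thought that the 3,5-difluorophenyl group would give the forming dipole no comparable help. The forecaster reasoned that both groups were remote from the breaking bonds and would act only through the furan. The forecaster expected the methoxy member to have the lower barrier, and it guessed the size of the gap as well.

Barriers are counted from the reactant at its lowest located minimum; unless something else is named they are given in electronic energy, in the gas phase, at ωB97M-V/def2-TZVP//B3LYP-D3(BJ)/def2-SVP. On the direction of the effect, the blind forecast that the methoxy member would have the lower barrier holds: the barrier in electronic energy above the reactant at its lowest located minimum at ωB97M-V/def2-TZVP//B3LYP-D3(BJ)/def2-SVP in the gas phase for the methoxy member, 39.5 kcal/mol, is lower than that for the 3,5-difluorophenyl member, 43.9 kcal/mol. The blind forecast of 1.5 kcal/mol for the gap by which the methoxy member would lie below the other, both barriers taken in electronic energy above the reactant at its lowest located minimum at ωB97M-V/def2-TZVP//B3LYP-D3(BJ)/def2-SVP in the gas phase, came out 2.9 kcal/mol too small. In the calculation, the barrier in electronic energy above the reactant at its lowest located minimum at ωB97M-V/def2-TZVP//B3LYP-D3(BJ)/def2-SVP in the gas phase of the methoxy member lies 4.4 kcal/mol below that of the 3,5-difluorophenyl member.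

How far has each breaking bond come at each transition state? Bond orders are Wiberg bond orders in the IAO basis, at B3LYP-D3(BJ)/def2-SVP. The bond at the carbon that bears the furan is C7-O6, and the comparison for it comes with the mean over both breaking bonds: the two members are about the same in the mean share of their change in bond order that the two breaking bonds have made and the share of its change in bond order that C7-O6 has made, all at the transition state. Within each member the two bonds can be set against each other: C7-O6 is further along than S2-C4 at the transition state of the 3,5-difluorophenyl member, and C7-O6 is further along than S2-C4 at the transition state of the methoxy member. The bond at the far side of the ring is S2-C4, the one that joins sulfur to the carbon leaving as carbon dioxide. For this bond, the share of its change in bond order that S2-C4 has made at the transition state of the 3,5-difluorophenyl member, 52%, is larger than that at the transition state of the methoxy member, 43%.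

How evenly do the two bonds change in each member? On that question, the synchronicity at the transition state of the methoxy member, 0.74, is smaller than that at the transition state of the 3,5-difluorophenyl member, 0.83.

And where does the step end? For the two separated products on each side, the reaction energy in electronic energy between the separate, relaxed molecules of the two sides at ωB97M-V/def2-TZVP//B3LYP-D3(BJ)/def2-SVP in the gas phase for the 3,5-difluorophenyl member, 22.2 kcal/mol, and that for the methoxy member, 21.2 kcal/mol, are about the same.

The pair has a second comparison of barriers: the barrier in electronic energy above the reactant at its lowest located minimum at B3LYP-D3(BJ)/def2-SVP in the gas phase for the 3,5-difluorophenyl member, 35.4 kcal/mol, is higher than that for the methoxy member, 33.1 kcal/mol.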